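`C[C:5]#[N+:8][CH-:4][C:9](C1OCCO1)=[CH2:3]`

Question: which bonds have to be made and broken among C3, C4, C5, N8 and C9 in `C[C:5]#[N+:8][CH-:4][C:9](C1OCCO1)=[CH2:3]>>C[C:5]1=[N:8][CH:4]=[C:9](C2OCCO2)[CH2:3]1`, and what barrier does the calculation give for this step?

The step drawn here, read from left to right, is a 1,5-electrocyclisation of a C-vinyl nitrile ylide.

C5-C3 is the one bond that has to be made, and no bond breaks outright as drawn. Three other bonds change in the drawn structures: C5-N8 drops from a triple to a double bond, C9-C3 drops to a single bond, and C4-C9 rises to a double bond. C4-N8 is drawn as a single bond on both sides.

The reactant is an open chain running C3, C9, C4, N8, C5, with formal charges on two of these atoms: N8 carries the plus charge and C4 the minus charge. C5 is the nitrile carbon; it bears a methyl group and is triple-bonded to N8. C4 bears one hydrogen and links N8 to C9. C9 is double-bonded to C3, a methylene end with two hydrogens, and it also bears a dioxolane ring, attached through the carbon that stands between the two ring oxygens. That ring has five members, three carbons and two oxygens, and none of its bonds stands among those that change.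

The product is neutral and holds a new five-membered ring with one nitrogen in it. Within this ring, C3 keeps its two hydrogens and now links C9 to C5, C5 keeps its methyl group, C4 keeps its hydrogen, and C9 keeps its dioxolane ring.

Electronic energies in the gas phase, barriers from the reactant at its lowest located minimum; both levels on geometries from B3LYP-D3(BJ)/def2-SVP.

Between B3LYP/def2-SVP and B3LYP-D3(BJ)/def2-SVP this step's barrier moves by -1.6 kcal/mol: from 14.4 kcal/mol to 12.8 kcal/mol.

For that change the class's median is -0.8 kcal/mol over 65 steps computed alike; eight of ten lie between -1.4 kcal/mol and -0.2 kcal/mol; this step lies under the lower end of that span.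

A next step of this class computed alike: its barrier at B3LYP/def2-SVP plus the class's median, give or take 0.6 kcal/mol, is what to expect at B3LYP-D3(BJ)/def2-SVP: it held in eight of ten or more of these steps.

For this step the sum is 13.6 kcal/mol and the barrier at B3LYP-D3(BJ)/def2-SVP 12.8 kcal/mol: 0.8 kcal/mol apart, outside the allowance; taken as it is, the barrier at B3LYP/def2-SVP misses that at B3LYP-D3(BJ)/def2-SVP by 1.6 kcal/mol; this step is itself among the 65 steps counted.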